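Start with the groups around the ring in this drawing: `CC(=O)N(C)[C:7]1=[CH:8][C@H:2](C)[O:4][C:5](=O)[CH2:1]1>>CC(=O)N(C)[C:7](/[CH:8]=[CH:2]\C)=[CH2:1].O=[C:5]=[O:4]`. On the left stands the reactant, a six-membered ring with one oxygen in it. Go round it atom by atom, and keep an eye on what each reacting atom carries. C7 holds the nitrogen, and that nitrogen carries a methyl group and an acetyl group. C7 is doubly bonded to C8, a ring carbon with one hydrogen. C8 is joined to C2, which bears a methyl group and one hydrogen. C2 is bonded to the ring oxygen O4. O4 is bonded to C5, the carbonyl carbon of the ring ester. C5 is joined to C1, a methylene carbon, and C1 closes the ring back to C7.

The step drawn here, read from left to right, is a retro-hetero-Diels-Alder loss of carbon dioxide from a 3,6-dihydro-2-pyranone to a diene.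

What has to happen to the bonds? Read the two sides of the arrow and you see that two bonds break, C1-C5 and C2-O4. C5 leaves with O4 and its carbonyl oxygen as carbon dioxide, so O4-C5 rises to a double bond. C7-C8 drops to a single bond. C1-C7 rises to a double bond, and so does C8-C2. The nitrogen with its two groups stays on C7, and the methyl group stays on C2.

Now, what could you expect from those groups alone? The forecaster reasoned that the nitrogen lone pair would push electron density through C7 and C8 toward C2. Stretching C2-O4 should then leave a well-stabilised positive end at C2, while the departing oxygen should carry negative charge on its carbonyl unit. Stretching C1-C5 would instead place carbanion character on C1, and the forecaster judged that unfavourable. The forecaster concluded that C2-O4 would change ahead of C1-C5. The forecaster pictured a single saddle with no intermediate, a path in one stage. The forecaster reasoned that charge would build up and then be relieved by the second cleavage, and it judged the transition state central. The forecaster thought that the push from the nitrogen would lower the barrier relative to a plain lactone.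

Now follow the path from the reactant end, with the calculation as your guide. Barriers are counted from the minimum at the reactant end of the path; unless something else is named they are given in electronic energy, in the gas phase, at B3LYP-D3(BJ)/def2-SVP. Bond orders are Wiberg bond orders in the IAO basis. Your two bonds to watch are C1-C5 and C2-O4, the ring bonds that break. Where do they stand partway up the climb? At 25% of the stretch of the path in which the bonds change the electronic energy at B3LYP-D3(BJ)/def2-SVP in the gas phase is 28.5 kcal/mol above the minimum at the reactant end of the path, with C1-C5 at 1.56 Å (bond order 0.89), C2-O4 at 1.93 Å (0.57). Set the two bond orders side by side. What is the sequence of the two changes? The blind forecast that C2-O4 would change before C1-C5 along the path holds: along the path C1-C5 lags behind C2-O4. C2-O4 is half changed at 33% of the stretch of the path in which the bonds change, and C1-C5 is half changed at 68% of that stretch.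

Where does the transition state lie? The transition state lies at 51% of that stretch. What do the two bonds look like at that place? At 51% of the stretch of the path in which the bonds change the electronic energy at B3LYP-D3(BJ)/def2-SVP in the gas phase is 36.1 kcal/mol above the minimum at the reactant end of the path, with C1-C5 at 1.68 Å (bond order 0.72), C2-O4 at 2.29 Å (0.22). How high is that saddle point? The calculation gives a barrier in electronic energy above the minimum at the reactant end of the path at B3LYP-D3(BJ)/def2-SVP in the gas phase that comes to 36.1 kcal/mol. Beside it stands a barrier in electronic energy above the minimum at the reactant end of the path at ωB97M-V/def2-TZVP//B3LYP-D3(BJ)/def2-SVP in the gas phase that comes to 42.3 kcal/mol. On the height, the blind forecast of 34.0 kcal/mol for the barrier in electronic energy above the minimum at the reactant end of the path at B3LYP-D3(BJ)/def2-SVP in the gas phase lies 2.1 kcal/mol under the calculated value. As for its place along the path, the blind forecast that the transition state would be central holds: judged by how far the bond changes have come, the transition state is central. The forecast that the path would run in one stage holds: the path has a single stage.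

Now walk past the saddle point and look at the same two bonds once more. At 97% of the stretch of the path in which the bonds change the electronic energy at B3LYP-D3(BJ)/def2-SVP in the gas phase is 17.3 kcal/mol above the minimum at the reactant end of the path, with C1-C5 at 2.30 Å (bond order 0.11), C2-O4 at 2.67 Å (0.01). At 97% of that stretch the path is not yet at its end: the energy there lies 17.2 kcal/mol above the minimum at the product end of the path. The calculation assigns the step a reaction energy in electronic energy between the minima at the two ends of the path at B3LYP-D3(BJ)/def2-SVP in the gas phase that comes to 0.1 kcal/mol.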